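A: Start with the drawing of `N#C[CH2:1][CH2:4][CH2:5][OH:8]`. C1 carries the cyano group and the hydrogen H1. C4 and C5 are methylene carbons, and C5 carries the hydroxyl group, whose oxygen is O8 and whose hydrogen is H8.

B: And the products?

A: Three of them: `[CH2:4]=[CH:1]C#N`, `[CH2:5]=[O:8]` and `[H][H]`. C1-H1 breaks, C5-C4 breaks, O8-H8 breaks, and H8-H1 forms as the new bond. C4-C1 rises to a double bond and O8-C5 rises to a double bond. The reacting atoms H1, C1, C4, C5, O8 and H8 make a ring of six in the transition state.

B: What would one expect from the structures alone?

A: The forecaster reasoned that three strong single bonds would have to loosen at once. It thought the hydrogen molecule would be a poor partner in such a transfer, so the barrier was expected to exceed that of ordinary pericyclic reactions.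

B: And the sequence inside the ring?

A: The forecaster argued that the cyano group should stabilize whatever character builds at C1 as H1 leaves, a mistaken premise, since that group stabilizes anionic or radical character but not positive charge. It reasoned that H8 would be proton-like and H1 hydride-like, so the pairing of the hydrogens should run ahead of the skeleton. C1-H1 was therefore expected to change before C5-C4. The forecaster pictured a transition state that would be product-like around the hydrogens, which it judged to make it late overall. It expected no intermediate, only one continuous passage over a single saddle point.

B: Conventions, then the path.

A: For the energies, what follows is electronic energy at B3LYP-D3(BJ)/def2-SVP in the gas phase wherever nothing else is named, with each barrier counted from the minimum at the reactant end of the path. For the bonds, bond orders are Wiberg bond orders in the IAO basis.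

B: Where do the four sigma bonds of the ring stand near the start of the stretch?

A: The calculation gives a point there: at 4% of the stretch of the path in which the bonds change the electronic energy at B3LYP-D3(BJ)/def2-SVP in the gas phase is 38.4 kcal/mol above the minimum at the reactant end of the path, with H8-H1 at 1.50 Å (bond order 0.03), C1-H1 at 1.12 Å (0.88), C5-C4 at 1.98 Å (0.89), O8-H8 at 0.97 Å (0.83).

B: Look next at the two hydrogens and at the carbon chain, well past the top.

A: On the product side, at 74% of that stretch the energy is 77.7 kcal/mol, with H8-H1 at 0.79 Å (bond order 0.85), C1-H1 at 2.00 Å (0.06), C5-C4 at 2.28 Å (0.15), O8-H8 at 1.64 Å (0.10).

B: Where between these does the saddle point sit?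

A: By the calculation, the transition state lies at 48% of the stretch of the path in which the bonds change. On its character: the blind forecast that the transition state would be late holds: judged by how far the bond changes have come, the transition state is late.

B: Does anything interrupt the passage?

A: On the shape of the path: the forecast that the path would run in one stage holds: the path has a single stage.

B: Now the sequence of the chain bond and the bond from C1 to hydrogen.

A: By the calculation, C1-H1 is half changed at 37% of the stretch of the path in which the bonds change, and C5-C4 is half changed at 40% of that stretch. On the sequence: the blind forecast that C1-H1 would change before C5-C4 along the path stays open: the calculation does not settle it.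

B: How high is the top?

A: The calculation gives a barrier of 86.2 kcal/mol in electronic energy above the minimum at the reactant end of the path at B3LYP-D3(BJ)/def2-SVP in the gas phase. With the second functional on the same geometry it gives a barrier of 96.5 kcal/mol in electronic energy above the minimum at the reactant end of the path at ωB97M-V/def2-TZVP//B3LYP-D3(BJ)/def2-SVP in the gas phase.

B: And the estimate of the height?

A: On that count, the blind forecast of 72.0 kcal/mol for the barrier in electronic energy above the minimum at the reactant end of the path at B3LYP-D3(BJ)/def2-SVP in the gas phase came out 14.2 kcal/mol too low.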